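What can be read off the drawing alone? The reactant `N[C:4]1=[CH:3]N[CH2:7][C:1]1=O` is a five-membered ring. C4 bears an amino group and is drawn with a double bond to C3. C3 is joined to the ring nitrogen, which in turn holds the methylene carbon C7. C7 is bonded to C1, the carbonyl carbon, and C1 is bonded to C4. In the product `N[C:4](=[C:1]=O)[CH:3]1N[CH2:7]1` the methylene carbon sits in a three-membered ring with C3 and the nitrogen, and C1 has become the middle carbon of a ketene unit on C4. So C7-C3 forms and C7-C1 breaks. C1-C4 rises to a double bond, and C4-C3 drops to a single bond. The reacting atoms C7, C1, C4 and C3 make a ring of four atoms at the transition state.

What would one guess from this much? The forecaster reasoned that the carbonyl oxygen on C1 and the amino group on C4 would support a charge separation as C7-C1 stretches. It reasoned that the ring nitrogen next to C7 would likewise support the detaching methylene carbon. The forecaster argued that making the three-membered ring at C3 should be costly, so C7-C1 was expected to change before C7-C3. The forecaster pictured a path that would run in two stages. The forecaster judged that the product should lie well above the reactant, so the transition state was expected to be late. A shift of a saturated carbon with no helper, ending in a small ring, should in the forecaster's view demand a high barrier.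

Each of these claims needs a number. Two conventions have to be fixed beforehand. For the energies, the level is B3LYP-D3(BJ)/def2-SVP in the gas phase and the energies are given in electronic energy, unless something else is named; a barrier is counted from the minimum at the reactant end of the path. For the bonds, the bond orders are of Wiberg's kind, in the IAO basis.

Where do the two carbon-carbon contacts of C7 stand near the reactant end of the path? The calculation gives a point there: 4% into the stretch of the path in which the bonds change, the electronic energy at B3LYP-D3(BJ)/def2-SVP in the gas phase stands at 20.4 kcal/mol above the minimum at the reactant end of the path; C7-C3 is 2.23 Å long (bond order 0.01), C7-C1 is 1.76 Å long (0.84).

The next thing to look at is the top of the profile, with the same two contacts of C7. According to the calculation, 67% into that stretch the energy stands at 86.0 kcal/mol; C7-C3 is 1.87 Å long (bond order 0.54), C7-C1 is 2.29 Å long (0.27). This point is the saddle: the transition state lies at 67% of the stretch of the path in which the bonds change.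

How far have the bond changes come there? On the position, the blind forecast that the transition state would be late holds: judged by how far the bond changes have come, the transition state is late.

Does one bond clearly go while the other waits? For the breaking bond the calculation finds that C7-C1 reaches half of its change at 52% of the stretch of the path in which the bonds change. For the forming bond it finds that C7-C3 reaches half of its change at 65% of that stretch. On the sequence, the blind forecast that C7-C1 would change before C7-C3 along the path has the numbers leaning for it: they put C7-C1 ahead, though not by enough on every measure for a firm call.

Is there any division of the path into parts? On its shape, the forecast that the path would run in two stages does not hold: the path has a single stage.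

How high is the climb? The calculation gives a barrier of 86.0 kcal/mol in electronic energy above the minimum at the reactant end of the path at B3LYP-D3(BJ)/def2-SVP in the gas phase. Does the height depend on the functional? On the same geometries the calculation gives a barrier of 85.5 kcal/mol in electronic energy above the minimum at the reactant end of the path at ωB97M-V/def2-TZVP//B3LYP-D3(BJ)/def2-SVP in the gas phase. As to the height, the blind forecast of 58.0 kcal/mol for the barrier in electronic energy above the minimum at the reactant end of the path at B3LYP-D3(BJ)/def2-SVP in the gas phase came out 28.0 kcal/mol too low.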